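Student: If I have only the two drawn structures in front of me, how high would the barrier be, and what would the transition state look like?

Let me answer by way of a forecaster who was given exactly that, and then by the calculation. The forecaster's first thought was that an alkyl azide adding across a plain alkene should be a sluggish cycloaddition. It reasoned that the alkene carries nothing but alkyl groups, and that the extra alkyl group on the inner alkene carbon would cost something on top. That reasoning led to its guess for the barrier.

For the geometry, the forecaster reasoned that the bond between the terminal nitrogen and the methylene end would be the further advanced of the two. The bond from the substituted nitrogen to the carbon that becomes quaternary was expected to be the longer one at the saddle point. The forecaster pictured that carbon taking on partial positive character, which it thought the two alkyl groups would support. The forecaster judged the release of energy on ring closure to be moderate, and it concluded from that and from its guessed distances that the transition state would be central.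

Now the structures themselves. To fix the names, partner A is `COC[N:2]=[N+:1]=[N-:4]`, which bears N1, N2 and N4, and partner B is `[CH2:6]=[C:9](C)CC`, which bears C6 and C9. In the azide, N2 carries the methoxymethyl group, N1 is the middle nitrogen and N4 is the end of the chain. In the alkene, C9 carries a methyl and an ethyl group, and C6 is the methylene end. Two bonds form: N2-C9 closes and N4-C6 closes. The product is `CC[C@@:9]1(C)[CH2:6][N:4]=[N:1][N:2]1COC`, a ring of five atoms as drawn, in which C9-C6 and N1-N2 each drop to a single bond. On the shape of the route, the path has a single stage.

We start with the distances, since they can be pictured most directly. The optimised saddle point has an N2-C9 distance of 2.23 Å at the transition state. For this bond, the forecast of 2.45 Å for N2-C9 came out 0.22 Å too long. Its companion shows an N4-C6 distance of 2.13 Å. The forecast of 2.10 Å for N4-C6 came out 0.03 Å too short, which counts as a hit. At the end of the route both are ordinary single bonds, with an N2-C9 distance of 1.48 Å at the product end of the path and an N4-C6 distance of 1.48 Å.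

Distances alone leave open how much bonding is already there, and for that we need a convention: by bond order is meant the Wiberg bond order in the IAO basis, by charge the IAO charge, at B3LYP-D3(BJ)/def2-SVP. With it, N2-C9 stands at 28% of its change in bond order at the transition state, and N4-C6 stands at 37% of its change in bond order. The calculation also reports that on average the two forming bonds stand at 33% of their change in bond order. As to where the saddle point sits on the route, the blind forecast that the transition state would be central does not hold: the transition state is early.

A word on the electrons that move between the two molecules. The frontier orbitals come in here: the gap from the HOMO of partner B to the LUMO of partner A at B3LYP-D3(BJ)/def2-SVP, 5.8 eV, is smaller than the gap from the HOMO of partner A to the LUMO of partner B at B3LYP-D3(BJ)/def2-SVP, 7.9 eV. At the saddle point partner A has taken up 0.10 e of charge at the transition state.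

Only now do we come to the energies, and they need their convention too: the level is ωB97M-V/def2-TZVP//B3LYP-D3(BJ)/def2-SVP in the gas phase and the energies are given in electronic energy, unless something else is named; a barrier is counted from the complex of the two partners. The ring closure ends with a reaction energy in electronic energy between the minima at the two ends of the path at ωB97M-V/def2-TZVP//B3LYP-D3(BJ)/def2-SVP in the gas phase that comes to -28.5 kcal/mol. The climb to the saddle point comes out as a barrier in electronic energy above the complex of the two partners at ωB97M-V/def2-TZVP//B3LYP-D3(BJ)/def2-SVP in the gas phase that comes to 23.8 kcal/mol. On this last item, the blind forecast of 25.0 kcal/mol for the barrier in electronic energy above the complex of the two partners at ωB97M-V/def2-TZVP//B3LYP-D3(BJ)/def2-SVP in the gas phase came out 1.2 kcal/mol too high, which counts as a hit.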